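`COC(=O)[N:6]=[N+:4]=[N-:7].CO[CH:1]=[CH2:8]>>COC(=O)[N:6]1[N:4]=[N:7][C@@H:1](OC)[CH2:8]1`

`COC(=O)[N:6]=[N+:4]=[N-:7].C[CH:1]=[CH2:8]>>COC(=O)[N:6]1[N:4]=[N:7][C@H:1](C)[CH2:8]1`

Each of the two reactions drawn here, read from left to right, is a 1,3-dipolar cycloaddition of an azide to an alkene.

One group is all that changes between the two drawings: the methoxy member carries a methoxy group on C1 of the alkene, and the methyl member carries a methyl group on that same carbon. The azide is methyl azidoformate in both, a methyl ester whose carbonyl carbon holds the nitrogen chain at N6, with N4 in the middle and N7 at the free end. The alkene is methyl vinyl ether in the methoxy member and propene in the methyl member. In each alkene, C1 is the substituted carbon and C8 is the bare methylene end. Two bonds form in both reactions: N6-C8 and N7-C1. No bond breaks as drawn. C8-C1 drops to a single bond, and so does N6-N4, while N4-N7 is drawn double in both azide and product. C1 is one end of the new N7-C1 bond, so the changed group sits directly on a reacting atom, attached through oxygen in the methoxy member and through carbon in the methyl member. Each product is a triazoline, a five-membered ring of N6, N4, N7, C1 and C8, with the ester group on N6.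

The two barriers have one kind of zero: the separated molecules; a gap is called only where it is larger than 1.0 kcal/mol; the kind of energy and the medium stay the same throughout: electronic energy, in the gas phase; the geometries come from B3LYP-D3(BJ)/def2-SVP for both levels.

At B3LYP-D3(BJ)/def2-SVP one finds a barrier of 17.4 kcal/mol for the methoxy member and of 13.9 kcal/mol for the methyl member; the methyl member's is the lower by 3.5 kcal/mol.

The methoxy member's barrier stands at 21.1 kcal/mol and the methyl member's at 17.7 kcal/mol at B3LYP-D3(BJ)/def2-TZVP; the gap is 3.4 kcal/mol, and the lower barrier is the methyl member's.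

Going from B3LYP-D3(BJ)/def2-SVP to B3LYP-D3(BJ)/def2-TZVP, the barrier of the methoxy member moves by +3.7 kcal/mol, that of the methyl member by +3.8 kcal/mol; taken as the methyl member's barrier less the methoxy member's, the gap is -3.5 kcal/mol at B3LYP-D3(BJ)/def2-SVP and -3.4 kcal/mol at B3LYP-D3(BJ)/def2-TZVP, a move of 0.1 kcal/mol.

Across 490 counted pairs of 505 reactions in this class, by size, the median move is 4.1 kcal/mol for a barrier and 0.5 kcal/mol for a gap, and eight gaps of ten move by 1.0 kcal/mol or less; 278 of the pairs have a gap that is called at B3LYP-D3(BJ)/def2-SVP: at B3LYP-D3(BJ)/def2-TZVP the order is kept in 234 of these, turned round in none and too close to call in 44; the count holds this pair too.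

Turning to a further pair of the class, what the gap is at B3LYP-D3(BJ)/def2-SVP serves as the estimate at B3LYP-D3(BJ)/def2-TZVP, and 1.0 kcal/mol is what eight of ten keep within; the barriers themselves move at least twice as far: 4.1 kcal/mol in the median against 0.5 kcal/mol; the 1.0 kcal/mol comes from the spread of the gaps' moves and holds nothing of the error of either level.

Here the gap moves by 0.1 kcal/mol and so lies within the 1.0 kcal/mol that eight of ten keep; the pair's order holds: the methyl member has the lower barrier at B3LYP-D3(BJ)/def2-SVP and at B3LYP-D3(BJ)/def2-TZVP.

How often such an estimate holds was counted on some computed cases of the class; for further cases it may hold less often.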